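Each of the two molecules carries one methyl group and one hydrogen on its end carbon, and that end carbon is a reacting atom. In `C[CH:7]=[C:6]=O` this carbon is C7, and in `C[CH:8]=[C:3]=O` it is C8. Next to it stands the central carbon, C6 in the one molecule and C3 in the other. This central carbon is the second reacting atom of each molecule. It bears neither a methyl group nor a hydrogen: it has a double bond to the end carbon on one side and a double bond to oxygen on the other. The two molecules are the same compound, methylketene, and the labels only tell the two copies apart.

The reaction as drawn is `C[CH:7]=[C:6]=O.C[CH:8]=[C:3]=O>>C[C@@H:7]1[C:6](=O)[C@H:8](C)[C:3]1=O`. The two molecules join head to tail, each end carbon bonding to the central carbon of the other molecule. C7-C3 forms and C6-C8 forms, and in the same step C7-C6 and C8-C3 each drop to a single bond.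

The product is a four-membered carbon ring carrying two ketone groups and two methyl groups. With its labels it reads `C[C@@H:7]1[C:6](=O)[C@H:8](C)[C:3]1=O`. Going round the ring from C7, one meets C6, C8 and C3, and then C7 again. The methyl groups end up on C7 and C8, each of which also keeps its hydrogen and now sits between C6 and C3. The oxygens stay on C6 and C3, which are the two ketone carbons of the ring, and each of these sits between C7 and C8. The drawing gives C7 and C8 a defined configuration.

40 reactions that we have computed ourselves make up a card of this reaction's class: each, as drawn, a [2+2] cycloaddition of two ketenes to a cyclobutane-1,3-dione, each with a path that joins its two ends; all of them pair two ketenes with at most one group each. A barrier counts from the separated molecules; all energies are electronic, at ωB97M-V/def2-TZVP//B3LYP-D3(BJ)/def2-SVP in the gas phase. On the card the middle eight tenths of the barriers run from 8.6 kcal/mol to 20.6 kcal/mol, around a median of 16.1 kcal/mol. How far such an estimate carries, the members show: left out in turn and given the median of the others, they are missed by 4.3 kcal/mol on the mean; for 25% of them the estimate lies within two kcal/mol. Left out in its turn, this reaction is given 16.5 kcal/mol. Computed for this reaction itself, the barrier is 15.4 kcal/mol. This barrier lies inside the span in which eight of ten of the card's barriers lie. The estimate is 1.1 kcal/mol too high; this miss is smaller than the card's mean error, 4.3 kcal/mol. At the saddle point, C7-C3 measures 1.70 Å to 1.91 Å in eight of ten of the card's reactions, 1.76 Å by the card's estimate and 1.75 Å in the calculation; C6-C8 measures 2.57 Å to 2.84 Å in eight of ten of the card's reactions, 2.70 Å by the card's estimate and 2.73 Å in the calculation. As judged by how far its bonds have changed, the saddle point is early.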